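The forecaster had before it only the drawn structures of the two reactants and of the product, the list of bonds that change, and the shape assigned to the transition state, which is exo and s-cis. It had no energy, no length and no bond order from the calculation. The reaction is `C/[N+:4]([CH2-:7])=[CH:5]/C#N.O=C(C(F)(F)F)[CH:8]=[CH2:1]>>C[N:4]1[CH2:7][C@@H:8](C(=O)C(F)(F)F)[CH2:1][C@H:5]1C#N`, and partner A is `[CH2-:7]/[N+:4](C)=[CH:5]\C#N`, which bears N4, C5 and C7, and partner B is `[CH2:1]=[CH:8]C(=O)C(F)(F)F`, which bears C1 and C8. As drawn, partner A carries a formal negative charge on the methylene carbon C7 and a formal positive charge on N4, which also bears a methyl group. The other carbon on N4 is C5, which holds a cyano group. Partner B is a vinyl ketone: C1 is the terminal methylene carbon, and C8 is attached to the carbonyl carbon, which in turn bears the trifluoromethyl group. In the product, C5-C1 forms and C7-C8 forms, so a five-membered ring of one nitrogen and four carbons closes, with the cyano group and the trifluoroacetyl group as substituents on ring carbons.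

The forecaster reasoned that the filled frontier orbital of the ylide would lie high and that the empty orbital of the alkene would lie low. It reasoned that such a matched pair should meet a small enthalpic barrier above the separated reactants. The forecaster thought that C7 would be the more nucleophilic end of the ylide. It expected the bond from C7 to the ketone-bearing carbon to be the shorter of the two at the saddle point. The bond from the cyano-bearing C5 to the terminal carbon was expected to be the longer one. The forecaster argued that a small barrier and an exothermic ring closure should place the transition state early.

The geometry comes first. At the saddle point the optimised structure has a C5-C1 distance of 2.37 Å at the transition state, and the forecast of 2.90 Å for C5-C1 came out 0.53 Å too long. The second contact appears with a C7-C8 distance of 2.66 Å. For this bond, the forecast of 2.20 Å for C7-C8 came out 0.46 Å too short. Set side by side, C5-C1 at the transition state, 2.37 Å, is shorter than C7-C8, 2.66 Å. Once the ring is closed, the path ends with a C5-C1 distance of 1.57 Å at the product end of the path and a C7-C8 distance of 1.57 Å.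

The next question is how much bonding these distances carry. Throughout, charges are IAO charges and bond orders are Wiberg bond orders in the IAO basis, at B3LYP-D3(BJ)/def2-SVP. In these terms, C5-C1 stands at 25% of its change in bond order at the transition state, and C7-C8 stands at 14% of its change in bond order. The bonds that are already present in the partners have a C1-C8 bond order of 1.58 and a C7-N4 bond order of 1.47. On average the two forming bonds stand at 19% of their change in bond order. On the position of the saddle point along the path, the blind forecast that the transition state would be early holds: the transition state is early.

The frontier orbitals of the separate partners and the charge that passes between them come next. By the computed orbital energies, the gap from the HOMO of partner A to the LUMO of partner B at B3LYP-D3(BJ)/def2-SVP, 2.6 eV, is smaller than the gap from the HOMO of partner B to the LUMO of partner A at B3LYP-D3(BJ)/def2-SVP, 6.5 eV. At the saddle point partner A has given up 0.22 e of charge at the transition state, and partner B has taken up 0.22 e of charge at the transition state.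

What remains is the energy. For everything below, the level is ωB97M-V/def2-TZVP//B3LYP-D3(BJ)/def2-SVP in the gas phase and the energies are given in enthalpy, unless something else is named; a barrier is counted from the separated molecules. The electronic energy at the saddle point can be split into what it costs to bend each partner into its shape there and what the two bent partners obtain from each other. In that partition, the 5.6 kcal/mol of electronic energy to distort partner A, the 3.9 kcal/mol of electronic energy to distort partner B and the electronic interaction energy of -18.0 kcal/mol between them add up to the barrier of -8.5 kcal/mol in electronic energy above the separated molecules at B3LYP-D3(BJ)/def2-SVP in the gas phase. Of the two costs, the electronic distortion energy of partner B at B3LYP-D3(BJ)/def2-SVP in the gas phase, 3.9 kcal/mol, is smaller than that of partner A, 5.6 kcal/mol. Across the whole step the ring closure comes with a reaction energy of -58.9 kcal/mol in enthalpy between the separate, relaxed molecules of the two sides at ωB97M-V/def2-TZVP//B3LYP-D3(BJ)/def2-SVP in the gas phase. For the height of the saddle point itself the calculation finds a barrier in enthalpy above the separated molecules at ωB97M-V/def2-TZVP//B3LYP-D3(BJ)/def2-SVP in the gas phase that comes to -3.3 kcal/mol. The blind forecast of 3.5 kcal/mol for the barrier in enthalpy above the separated molecules at ωB97M-V/def2-TZVP//B3LYP-D3(BJ)/def2-SVP in the gas phase came out 6.8 kcal/mol too high.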